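Which bonds change in the step `CCC[NH2+:10][C@:3]([O-:8])(OC)[C@@H](Cc1cc(ccc1)-c1cc(-c2ccccc2)on1)OCC.[nH:5]1[c:1](cccc1)=[O:2]>>c1ccc(C[C@@H](OCC)[C@:3](OC)([OH:8])[NH:10]CCC)cc1-c1cc(-c2ccccc2)on1.c1[c:1]([OH:2])[n:5]ccc1`, and what does its transition state look like?

In the substrate, C3 carries four groups: O8, which bears the negative formal charge; N10, which bears the positive formal charge; a methoxy group; and a carbon with an ethoxy group and a substituted benzyl group. N10 also bears a propyl group and two hydrogens, one of them H10. The pyridone is a six-membered ring in which N5 carries H5 and is bonded to C1, and C1 carries O2 as a carbonyl oxygen. N5 and O2 are both bonded to C1, so the pyridone holds a hydrogen on one atom and a carbonyl oxygen on its neighbour.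

In the products, O8 carries the former H5, and O2 carries the former H10 as a hydroxyl group on C1. Two bonds form, O8-H5 and H10-O2, and two break, N10-H10 and N5-H5. Both products are uncharged. As drawn, the step is a proton relay through 2-pyridone that turns a zwitterionic tetrahedral adduct into the neutral one.

Two hydrogens change partners, and three questions are open. Does H5 lie closer to N5 or to O8 in the transition state? Does H10 lie closer to N10 or to O2? And how far have the bonds at C3, and O2-C1 in the pyridone, changed there?

Both hydrogens sit on nitrogen in the reactants, and the computation yields N10-H10 measuring 1.04 Å at the start of the path and N5-H5 at 1.05 Å at the reactant end. H5 lies between N5 and O8, and the computed structure has N5-H5 at 1.35 Å at the saddle and O8-H5 at 1.14 Å in the transition structure. H10 lies between N10 and O2, with an N10-H10 length of 1.12 Å in the transition state and H10-O2 at 1.45 Å at the transition state. The products hold both hydrogens on oxygen, with O8-H5 of length 0.99 Å at the end of the path and H10-O2 at 0.99 Å in the path's last minimum.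

Bond orders describe the same transition state. For these numbers, GFN2-xTB supplied the Wiberg bond orders. The two bonds to H5 come to a bond order of 0.35 for N5-H5 in the transition structure and a bond order of 0.51 for O8-H5. The two bonds to H10 come to a bond order of 0.65 for N10-H10 and a bond order of 0.22 for H10-O2. The bonds between heavy atoms show a bond order of 1.12 for C3-O8, a bond order of 0.83 for C3-N10 and a bond order of 1.38 for O2-C1.

How large is the barrier? Gas-phase electronic energy is meant, counted from the starting minimum, save where noted; in that minimum the molecules lie together as one complex. OrbMol v2 (a neural network potential) yielded both geometries and energies. The computation yields a 4.5 kcal/mol barrier. What energy separates the two sides of the step? For the overall step, the computed result is a reaction energy that comes to -5.0 kcal/mol between the path's two minima, with the products together as one complex. The barrier rests on a single initial conformer. The potential aims to copy ωB97M-V/def2-TZVPD. A shift fitted to DFT on related steps lowered the energy of the saddle point by three tenths of a kcal/mol.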